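Two fluorinated groups sit on reacting atoms in `O=[C:3]1[CH:4]=[C:8](C(F)(F)F)[C@@H:2]1C(F)F>>O=[C:3]=[CH:4]/[C:8](C(F)(F)F)=[CH:2]\C(F)F`: a trifluoromethyl group stands on C8 and a difluoromethyl group on C2, and C8 and C2 are neighbours.

As drawn, from left to right, this step is an electrocyclic ring opening of a cyclobutenone to a vinylketene.

The reactant, `O=[C:3]1[CH:4]=[C:8](C(F)(F)F)[C@@H:2]1C(F)F`, is a four-membered ring made up of C3, C4, C8 and C2. C3 is the carbonyl carbon of the ring, C4 bears one hydrogen and a double bond to C8, and C2, bonded to both C3 and C8, is a stereocentre with one hydrogen. The product, `O=[C:3]=[CH:4]/[C:8](=[CH:2]\C(F)F)C(F)(F)F`, has no ring: it is an open chain with the oxygen at one end and the difluoromethyl group at the other. C3-C2 breaks. C3-C4 rises to a double bond, which gives C3 two double bonds, one to oxygen and one to C4. C8-C2 rises to a double bond, and C4-C8 drops to a single bond. No new bond joins atoms that stand apart in the reactant. C2 is an alkene carbon on the product side, bearing one hydrogen and the difluoromethyl group, so the stereocentre of the reactant is gone.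

Reaction energies are differences between the minima at the two ends of the path; the two levels differ in how the energy is computed, not in the structures: the geometries are those of B3LYP-D3(BJ)/def2-SVP; electronic energies in the gas phase are used throughout.

This step's reaction energy is -5.7 kcal/mol at M06-2X/def2-TZVP and -3.0 kcal/mol at ωB97M-V/def2-TZVP; that is a shift of +2.7 kcal/mol.

Among the 127 steps counted for this class, the shift has a median of +2.6 kcal/mol, eight of ten from +2.1 kcal/mol to +3.4 kcal/mol; among those counted, this step lies inside that span.

As to a further step of the class, the reaction energy at ωB97M-V/def2-TZVP is estimated as the one at M06-2X/def2-TZVP plus 2.6 kcal/mol; 0.8 kcal/mol is the margin (how far that span reaches from its median); it is the shift's spread that the margin measures: how near either level comes to the true value is another matter.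

Applied to this step, the rule turns -5.7 kcal/mol into -3.1 kcal/mol (plus 2.6 kcal/mol), where ωB97M-V/def2-TZVP gives -3.0 kcal/mol; the two values lie 0.1 kcal/mol apart, inside the margin.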